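`CO/[CH:2]=[CH:4]/[CH:3]=[CH2:8].C/[CH:1]=[CH:6]/C=O`

Six atoms make up the ring in which the bonds change: C8, C3, C4 and C2 of the diene `[CH2:8]=[CH:3]/[CH:4]=[CH:2]/OC`, and C1 and C6 of the other molecule. Two new bonds form, C8-C1 and C2-C6. C3-C4 rises to a double bond, while C8-C3, C4-C2 and C1-C6 drop to single bonds.

A synthetic chemist can set two versions of this reaction side by side. The diene stays the same, and the other molecule is `C/[CH:1]=[CH:6]/C=O` in the formyl member and `C/[CH:1]=[CH:6]/[N+](=O)[O-]` in the nitro member. The methyl group stays on C1. The group that varies sits on C6, an atom that gains a bond. The formyl group joins C6 through carbon; the nitro group joins it through nitrogen, with formal charges on that nitrogen and on one oxygen.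

What does swapping formyl for nitro do to the barrier? Does the bond at the changed carbon respond, or the bond at the other end of the ring, or both? And where does the step end?

Unless something else is named, an energy here is an electronic energy at ωB97M-V/def2-TZVP on geometries from B3LYP-D3(BJ)/def2-SVP in the gas phase, and a barrier is counted from the separated molecules. For this swap, from the formyl member to the nitro member the barrier in electronic energy above the separated molecules at ωB97M-V/def2-TZVP//B3LYP-D3(BJ)/def2-SVP in the gas phase goes down by 3.0 kcal/mol, from 17.4 kcal/mol to 14.4 kcal/mol.

Now the transition states, one bond at a time. The varied group sits on C6, and the bond at that carbon comes up for inspection next. C2-C6 at the transition state of the formyl member, 2.67 Å, is longer than that bond at the transition state of the nitro member, 2.63 Å.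

Then comes the other new bond, along with the question of how far each bond has come. Bond orders are Wiberg bond orders in the IAO basis, at B3LYP-D3(BJ)/def2-SVP. The two members are about the same in the C8-C1 distance, the share of its change in bond order that C8-C1 has made and the share of its change in bond order that C2-C6 has made, all at the transition state.

How do the two new bonds compare inside each structure? In the formyl member, C2-C6 at the transition state of the formyl member, 2.67 Å, is longer than C8-C1, 2.00 Å, and C8-C1 is further along than C2-C6 at the transition state of the formyl member. Turning to the nitro member, C8-C1 at the transition state of the nitro member, 2.01 Å, is shorter than C2-C6, 2.63 Å, and at the transition state of the nitro member, C2-C6 is less advanced than C8-C1. Where on the path do these structures sit? Here the calculation is brief: the transition state is early in both members.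

The step ends in a closed ring, `CO[C@H]1C=CC[C@H](C)[C@H]1C=O` for formyl and `CO[C@H]1C=CC[C@H](C)[C@H]1[N+](=O)[O-]` for nitro. Setting these two ends side by side, the reaction energy in electronic energy between the separate, relaxed molecules of the two sides at ωB97M-V/def2-TZVP//B3LYP-D3(BJ)/def2-SVP in the gas phase for the formyl member, -36.5 kcal/mol, is higher than that for the nitro member, -41.8 kcal/mol.

One last look at the barrier: the barrier in electronic energy above the separated molecules at B3LYP-D3(BJ)/def2-SVP in the gas phase for the nitro member, 6.4 kcal/mol, is lower than that for the formyl member, 10.4 kcal/mol.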